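The bonds to be made and broken in `C/[CH:6]=[CH:8]\N.N[CH2:4][CH:1]=O>>C[C@H:6]([C@H:8](N)[CH:1]=O)[CH2:4]N` are these: C4-C6 forms, C1-C8 forms and C4-C1 breaks. The steps of its class are taken from two public data sets and computed anew: those in which the same pattern of bonds between the same elements forms, breaks and changes in order.

One partner, `C/[CH:6]=[CH:8]\N`, is a small enamine with a chain of three carbons. Its double bond joins C6 and C8. C6 carries a methyl group and one hydrogen; C8 carries an amino group and one hydrogen. As drawn, the methyl group and the amino group stand on the same side of that double bond. The other partner, `N[CH2:4][CH:1]=O`, is aminoacetaldehyde. C1 is the aldehyde carbon, with its oxygen and one hydrogen. C4 is the methylene carbon bonded to it, and it carries an amino group of its own.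

The carbon-carbon bond of the aldehyde partner is the one that goes: C4-C1 breaks, C4 joins C6, and C1 joins C8. In the same step C8-C6 drops to a single bond. The two alkene carbons thus end up between the two carbons that were bonded to each other. At the saddle point the reacting atoms form a ring of four atoms: C4, C1, C8 and C6. The bonds to both nitrogens and to the oxygen stay as drawn, and each amino group and the aldehyde group survive the step.

The product, `C[C@@H:6]([CH2:4]N)[C@H:8](N)[CH:1]=O`, is an open chain with two new carbon-carbon bonds. C6 now bears the methyl group, one hydrogen, C8 and the methylene carbon C4; C8 bears its amino group, one hydrogen, C6 and the aldehyde carbon C1. Both C6 and C8 are drawn as stereocentres.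

Barriers from the separated molecules, in electronic energy, in the gas phase, on geometries optimised at B3LYP-D3(BJ)/def2-SVP. The barrier of this step: 67.1 kcal/mol at B3LYP/def2-SVP; 60.5 kcal/mol at B3LYP-D3(BJ)/def2-SVP; the move, -6.6 kcal/mol. The class's own record, 189 steps computed alike: a median move of -7.1 kcal/mol, eight of ten from -8.6 kcal/mol to -5.6 kcal/mol: this step lies inside that span. In eight of ten or more of these steps the class's median, added to the barrier at B3LYP/def2-SVP, gave the barrier at B3LYP-D3(BJ)/def2-SVP to within 1.5 kcal/mol: on a next step of the class computed alike allow for that much. For this step too the sum came within the allowance: 60.0 kcal/mol, 0.5 kcal/mol from its barrier at B3LYP-D3(BJ)/def2-SVP; without the median added the miss is 6.6 kcal/mol; this step is itself among the 189 steps counted.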